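`COC(=O)C[N+:8]([B-:3](F)(F)[CH2:9][CH:7]=[CH2:2])=[CH2:4]`

One group changes and nothing else: the group on N8. In one member it is (methoxycarbonyl)methyl, in the other propyl. I write both down. The (methoxycarbonyl)methyl member is `COC(=O)C[N+:8]([B-:3](F)(F)[CH2:9][CH:7]=[CH2:2])=[CH2:4]`. The propyl member is `CCC[N+:8]([B-:3](F)(F)[CH2:9][CH:7]=[CH2:2])=[CH2:4]`. I read the skeleton they share. B3 holds two fluorines and the carbon C9. N8 carries B3, the varied group and a double bond to C4. C9 is bonded to C7, and C7 is double-bonded to C2.

Now the step, drawn for the (methoxycarbonyl)methyl member: `COC(=O)C[N+:8]([B-:3](F)(F)[CH2:9][CH:7]=[CH2:2])=[CH2:4]>>COC(=O)C[N:8]([B:3](F)F)[CH2:4][CH2:2][CH:7]=[CH2:9]`. C2-C4 forms. C9-B3 breaks. C2-C7 drops to a single bond, and C7-C9 rises to a double bond. N8-C4 drops to a single bond. The propyl member makes the same changes and keeps its own group.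

Where does the varied group sit? N8 belongs to neither C2-C4 nor C9-B3. It is the neighbour of C4 and of B3. So the group stands one atom off each of those two bonds. That gives me my questions. What happens to the barrier? How far has each bond come at the saddle point? What charge sits on the reacting atoms? Where does the step end?

I start with the barrier, and I fix my terms. What follows is electronic energy at ωB97M-V/def2-TZVP on geometries from B3LYP-D3(BJ)/def2-SVP in the gas phase, with each barrier counted from the reactant at its lowest located minimum, wherever nothing else is named. Each member's transition state is a boat; the chair paths are not compared here. In the calculation, going from the (methoxycarbonyl)methyl member to the propyl member raises the barrier in electronic energy above the reactant at its lowest located minimum at ωB97M-V/def2-TZVP//B3LYP-D3(BJ)/def2-SVP in the gas phase by 1.7 kcal/mol, from 13.7 kcal/mol to 15.4 kcal/mol.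

Next I look at each saddle point. The bond orders are of Wiberg's kind, in the IAO basis and the charges are IAO charges, at B3LYP-D3(BJ)/def2-SVP. I take C2-C4, at the atom next to N8, then C9-B3, then the charges on their atoms. Set side by side, the two members are about the same in the share of its change in bond order that C2-C4 has made, the share of its change in bond order that C9-B3 has made, the charge on C2, the charge on C9, the charge on B3 and the charge on C4, all at the transition state. Now I put one bond against the other inside a single member. At the transition state of the propyl member, C2-C4 and C9-B3 are about equally far along.

On to the end of the step. The products are `[CH2:9]=[CH:7][CH2:2][CH2:4][N:8](CC(=O)OC)[B:3](F)F` and `[CH2:9]=[CH:7][CH2:2][CH2:4][N:8](CCC)[B:3](F)F`. In each, B3 stays on N8 and keeps its two fluorines, C4 is bonded to C2, and C7 and C9 carry the double bond. I compare their energies. The reaction energy in electronic energy between the reactant and the product, each at its lowest located minimum at ωB97M-V/def2-TZVP//B3LYP-D3(BJ)/def2-SVP in the gas phase for the propyl member, -25.6 kcal/mol, is higher than that for the (methoxycarbonyl)methyl member, -27.6 kcal/mol.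

One more pair of barriers remains for me to set down. The barrier in electronic energy above the reactant at its lowest located minimum at B3LYP-D3(BJ)/def2-SVP in the gas phase for the (methoxycarbonyl)methyl member, 10.6 kcal/mol, and that for the propyl member, 11.2 kcal/mol, are about the same.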